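What happens to the atoms in `C[Si:6](C)(C)[N:8](c1ccc(C#N)cc1)[CH:3]=[O:2]>>C[Si:6](C)(C)[O:2]/[CH:3]=[N:8]/c1ccc(C#N)cc1`, and how high is the barrier for it?

Start with the groups on the reacting atoms, reading the left side of the arrow. N8 carries three groups: the trimethylsilyl group, bonded through Si6; a benzene ring with a cyano group at the position opposite N8; and the formyl group, bonded through C3. C3 carries one hydrogen and is double-bonded to O2. O2 is bonded to C3 and to nothing else. Si6 carries three methyl groups besides its bond to N8. Neither side of the arrow shows a formal charge.

Now read the right side the same way. The three methyl groups are still on Si6, the ring with its cyano group is still on N8, and the hydrogen is still on C3. None of the bonds to those groups changes. What differs is the chain of four atoms in the middle. Si6 now stands on O2, which is separated from N8 by C3. O2 has a single bond to Si6 and a single bond to C3. N8 has a single bond to the ring and a double bond to C3.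

Do the bookkeeping atom by atom. C3 has a double bond on both sides of the arrow, to O2 on the left and to N8 on the right. The double bond has therefore shifted one place along the chain, while the silyl group has travelled the opposite way, from nitrogen to oxygen.

How high is the saddle point between these two structures?

Each number in a solvent rests on single points at the gas-phase geometries, in electronic energy at B3LYP-D3(BJ)/def2-SVP, and is set against the gas phase; the barrier is counted from the minimum at the reactant end of the path; up to 0.5 kcal/mol counts as about the same.

The calculation finds a barrier of 19.6 kcal/mol in the gas phase.

For acetonitrile, the conductor-like model raises the barrier by 0.7 kcal/mol; SMD raises it by 0.1 kcal/mol: the second counts as about the same as in the gas phase.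

For toluene, the conductor-like model raises the barrier by 0.3 kcal/mol; SMD leaves it unchanged to the tenth of a kcal/mol: both count as about the same as in the gas phase.

Acetonitrile and toluene leave the barrier about where the other does, 0.4 kcal/mol apart, both in the conductor-like model.

By charge is meant the IAO charge.

The labelled atoms are Si6 of the trimethylsilyl group, the nitrogen N8, the formyl carbon C3 and the oxygen O2: Si6-O2 forms, Si6-N8 breaks, N8-C3 rises to a double bond and C3-O2 drops to a single bond.

At the transition state the labelled atoms bear about as much charge, signs aside, as at the reactant end of the path.

In every 100 steps computed alike whose labelled atoms bear about as much charge, signs aside, at the transition state, acetonitrile in the conductor-like model lowers the barrier in 46, raises it in 18 and leaves it about the same in 36: this step belongs to the 18 with the higher barrier; in SMD acetonitrile leaves this step's barrier about the same.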